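`C[N-:6][N+:2]#[C:5]C(F)(F)F.CN(C)C(=O)[C:8]#[N:1]`

As drawn, a methyl group sits on N6 and a trifluoromethyl group on C5 of `C[N-:6][N+:2]#[C:5]C(F)(F)F`, and the dimethylamide group sits on C8 of `CN(C)C(=O)[C:8]#[N:1]`, with `CN(C)C(=O)[c:8]1[n:6](C)[n:2][c:5](C(F)(F)F)[n:1]1` on the product side. The step drawn here, read from left to right, is a 1,3-dipolar cycloaddition of a nitrile imine to a nitrile. The nitrile imine is an open chain of the three atoms N6, N2 and C5. N6 bears a formal negative charge and has a single bond to N2, which bears a formal positive charge and has a triple bond to C5. The other reactant is neutral, and its cyano group consists of C8 and N1 joined by a triple bond, with N1 bearing no further substituent. The product is a neutral triazole, a ring of five atoms made up of three nitrogens and two carbons. Two bonds form: C5-N1 joins the carbon of the nitrile imine to the nitrogen of the cyano group, and N6-C8 joins the methylated nitrogen to the cyano carbon. No bond is gone as drawn, and every atom of the two reactants appears in the product. C5-N2 and N1-C8, each drawn triple on the reactant side, are double bonds in the Kekulé form of the ring. The formal charges on N6 and N2 are absent from the product. In the ring, C8 stands between N6 and N1, and C5 stands between N2 and N1, which places the methyl group and the dimethylamide group on neighbouring ring atoms.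

A reaction energy is the difference between the separate, relaxed molecules of the two sides; both levels are run on one set of geometries, from B3LYP-D3(BJ)/def2-SVP; electronic energies in the gas phase are used throughout. The reaction energy of this step is -92.2 kcal/mol at B3LYP-D3(BJ)/def2-SVP, -92.8 kcal/mol at ωB97M-V/def2-TZVP, a shift of -0.6 kcal/mol. Over 63 counted steps of this class, the same change of level shifts the reaction energy by -1.9 kcal/mol in the median, by -3.8 kcal/mol to -0.7 kcal/mol in eight of ten; among those counted, this step lies over that span. For a further step of this class, the estimate of the reaction energy at ωB97M-V/def2-TZVP is the value at B3LYP-D3(BJ)/def2-SVP less 1.9 kcal/mol, give or take 1.9 kcal/mol (how far the span above reaches from its median); that margin is on the change of level alone. Applied to this step, the rule turns -92.2 kcal/mol into -94.1 kcal/mol (less 1.9 kcal/mol); the value computed at ωB97M-V/def2-TZVP is -92.8 kcal/mol, 1.3 kcal/mol away, inside the margin; since the margin is the span's longer side, a step beyond the end nearer the median can still lie inside it.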